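`C/[N+:4]([CH2-:7])=[CH:1]\[C:3](C)=O.Br[C:8]#[CH:9]>>C[N:4]1[CH2:7][CH:9]=[C:8](Br)[C@@H:1]1[C:3](C)=O`

`C/[N+:4]([CH2-:7])=[CH:1]\[C:3](C)=O.CO[C:8]#[CH:9]>>CO[C:8]1=[CH:9][CH2:7][N:4](C)[C@@H:1]1[C:3](C)=O`

One class holds both reactions shown: taken from left to right as drawn, either one is a 1,3-dipolar cycloaddition of an azomethine ylide to an alkyne.

The bromo member and the methoxy member have the same azomethine ylide on the left-hand side. In it, N4 carries a methyl group, is joined to the methylene end C7 and is double-bonded to C1, and C1 carries an acetyl group through C3. N4 bears the positive formal charge and C7 the negative one. The partner on the left-hand side is a terminal alkyne, with C8 triple-bonded to C9 and a hydrogen on C9. The right-hand side of each member is one neutral molecule with a five-membered ring of one nitrogen and four carbons. That ring contains two bonds absent from the left-hand side: the new bonds C1-C8 and C7-C9. No connection between two atoms is gone in either member. C8-C9 is a double bond on the right-hand side, the carbon-nitrogen double bond at C1 is a single bond there, and the formal charges on N4 and C7 are gone. The one group changed is the group on C8: bromine in the bromo member, a methoxy group joined through its oxygen in the methoxy member. On both sides it stands directly on C8, an atom whose bonds change, next to C9 and C1 on the right-hand side.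

Both reaction energies are defined alike: the difference between the separate, relaxed molecules of the two sides, with the left-hand side subtracted; the structures of reactants and products were optimised once, at B3LYP-D3(BJ)/def2-SVP, and both levels use them; lower means more negative or less positive, and a lower member is named only where the two differ by more than 1.0 kcal/mol; the reaction energies compared are electronic ones, for the gas phase.

At B3LYP-D3(BJ)/def2-SVP, -77.5 kcal/mol is computed as the reaction energy of the bromo member, -79.4 kcal/mol as that of the methoxy member; the methoxy member's reaction energy is the lower of the two, by 1.9 kcal/mol.

At ωB97M-V/def2-TZVP the reaction energy of the bromo member is -81.7 kcal/mol and that of the methoxy member -83.6 kcal/mol: a difference of 1.9 kcal/mol, and the methoxy member lies lower.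

Subtracting the bromo member's reaction energy from the methoxy member's gives the energy of a formal exchange: the methoxy member's reaction forwards, the bromo member's backwards.

Between B3LYP-D3(BJ)/def2-SVP and ωB97M-V/def2-TZVP the shifts in reaction energy are -4.2 kcal/mol for the bromo member, -4.2 kcal/mol for the methoxy member; the difference is -1.9 kcal/mol both times: unchanged to the tenth.

The count for this class covers 545 pairs built from 374 reactions: the median shift of a reaction energy is 3.6 kcal/mol in size, the median change of a difference 0.8 kcal/mol; eight in ten differences change by 1.9 kcal/mol or less; 468 pairs can be ranked at B3LYP-D3(BJ)/def2-SVP, and at ωB97M-V/def2-TZVP the ranking is unchanged in 447, reversed in none and lost, as too close, in 21; that count includes this pair.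

For a pair of the class that was not counted, take the difference at ωB97M-V/def2-TZVP to be its value at B3LYP-D3(BJ)/def2-SVP: within 1.9 kcal/mol of that value eight times out of ten; the ranking is kept in 447 of 468 ranked pairs; one reaction energy alone shifts by 3.6 kcal/mol in the median, at least double the 0.8 kcal/mol of a difference; agreement between the two settings is counted; the accuracy of either level is a separate matter.

The rule holds exactly here: the difference is the same to the tenth at both settings; and the methoxy member keeps the lower reaction energy from B3LYP-D3(BJ)/def2-SVP to ωB97M-V/def2-TZVP.

How often such an estimate holds was counted on some computed cases of the class; for further cases it may hold less often.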